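The forecaster thought first of an intramolecular shift of a carbon substituent. In the reactant `[H]/N=[C:7](\[N:3]=[C:2]=O)[CH2:9]O` the hydroxymethyl carbon C9 is bonded to C7, and C7 is joined through N3 to the isocyanate carbon C2. In the product `N=[C:7]=[N:3][C:2](=O)[CH2:9]O` the same carbon is bonded to C2, which now carries a carbonyl oxygen, while C7 stands between two nitrogen atoms in a cumulated chain. The C9-C7 bond breaks and the C9-C2 bond forms. Nothing is added and nothing leaves, and the reacting atoms C9, C7, N3 and C2 close a ring of four atoms at the transition state.

The forecaster reasoned that a saturated migrating carbon has only one orbital to share between its two termini. Both partial bonds should therefore be weak at the saddle point, and the forecaster expected poor angles at N3 in the bridged arrangement. Some relief was expected from the heteroatoms. The forecaster argued that C2 would accept a developing bond readily, and that the lone pair on N3 could support positive character building at C7. The hydroxyl oxygen was mistakenly thought to be too remote from the reacting centres to take part, though it is in fact bonded directly to the migrating carbon C9. On balance the forecaster expected a costly shift of the sort it associated with four-centre alkyl migrations, but it expected no extreme value. The forecaster judged the two isomers to be close in stability. A transition state lying centrally along the path should then result, and the forecaster expected the two partial bonds to be stretched to much the same degree, with the forming bond expected to be slightly the shorter.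

The geometry comes first. The optimised saddle point has a single imaginary frequency of 685i cm-1, and in that mode C9-C7 makes up 53% of the stretching of the two forming and breaking bonds in the imaginary mode. The forming bond is found with C9-C2 measuring 2.10 Å at the transition state, against C9-C2 measuring 1.54 Å at the product end of the path. The blind forecast of 2.05 Å for C9-C2 at the transition state came out 0.05 Å too short, which counts as a hit. The breaking bond starts with C9-C7 measuring 1.52 Å at the reactant end of the path and appears in the saddle-point structure with C9-C7 measuring 2.24 Å at the transition state. For this second distance, the forecast of 2.10 Å for C9-C7 came out 0.14 Å too short, which counts as a hit.

The next question is how much bonding C9 keeps to either carbon. Throughout, the bond orders are of Wiberg's kind, in the IAO basis and the charges are IAO charges, at B3LYP-D3(BJ)/def2-SVP. The analysis assigns a C9-C2 bond order of 0.36 at the transition state and a C9-C7 bond order of 0.27. Along the chain that carries the migrating group it shows a C7-N3 bond order of 1.32 and an N3-C2 bond order of 1.28. Expressed as progress, C9-C2 has covered 38% of the way to its product bond order, whereas C9-C7 has covered 74% of the way to its product bond order. In the calculation the two forming and breaking bonds have made 56% of their change in bond order on average. On the place of the saddle point along the path, the blind forecast that the transition state would be central holds: the transition state is central.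

What remains is the height of the climb. As a convention, energies are given in electronic energy at M06-2X/def2-TZVP//B3LYP-D3(BJ)/def2-SVP in the gas phase, unless something else is named, and a barrier is counted from the minimum at the reactant end of the path. The two end minima are separated by a reaction energy of 12.8 kcal/mol in electronic energy between the minima at the two ends of the path at M06-2X/def2-TZVP//B3LYP-D3(BJ)/def2-SVP in the gas phase. At this level the two isomers lie further apart in energy than the forecaster expected. The calculation gives an 82.6 kcal/mol barrier in electronic energy above the minimum at the reactant end of the path at M06-2X/def2-TZVP//B3LYP-D3(BJ)/def2-SVP in the gas phase. The blind forecast of 42.0 kcal/mol for the barrier in electronic energy above the minimum at the reactant end of the path at M06-2X/def2-TZVP//B3LYP-D3(BJ)/def2-SVP in the gas phase came out 40.6 kcal/mol too low.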